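`CC(=O)[C:8]([C:10](C)=[O:4])=[C:6]=[O:1].C[C:5]#[CH:3]`

Which bonds have to be made or broken at O4, C5, C6 and C3 in `CC(=O)[C:8]([C:10](C)=[O:4])=[C:6]=[O:1].C[C:5]#[CH:3]>>CC(=O)[c:8]1[c:10](C)[o:4][c:5](C)[cH:3][c:6]1=[O:1]`?

The step drawn here, read from left to right, is a [4+2] cycloaddition of an alpha-oxoketene with an alkyne to a 4H-pyran-4-one.

What are the two molecules on the left? One is a ketene: C6 is double-bonded to O1 and to C8. C8 carries two acetyl groups, and one of them is the C10 group, whose carbonyl oxygen is O4 and which bears a methyl group. The other molecule is propyne: C5 and C3 share the triple bond, C5 bears a methyl group and C3 a hydrogen.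

What stands on the right? One molecule, a six-membered ring of O4, C5, C3, C6, C8 and C10. O1 is the carbonyl oxygen on C6, the other acetyl group stands on C8, methyl groups stand on C10 and C5, and C3 bears a hydrogen.

Which bonds are new? Two bonds form: O4-C5 joins the carbonyl oxygen to the methyl-bearing alkyne carbon, and C6-C3 joins the central ketene carbon to the alkyne carbon that bears hydrogen.

Which bonds are gone? No atom leaves its partner, and no bond breaks as drawn. O4-C10 drops to a single bond, C8-C6 drops to a single bond, C10-C8 rises to a double bond, and C5-C3 drops from a triple to a double bond.

By reaction energy is meant the difference between the separate, relaxed molecules of the two sides; the geometries come from B3LYP-D3(BJ)/def2-SVP and stay the same at both levels; the comparison is of electronic energies in the gas phase. This step's reaction energy reads -62.3 kcal/mol at B3LYP-D3(BJ)/def2-SVP and -53.4 kcal/mol at B3LYP-D3(BJ)/def2-TZVP; the shift is +8.9 kcal/mol. Within the class, over 277 counted steps, the median shift is +7.7 kcal/mol and eight of ten fall between +7.0 kcal/mol and +8.8 kcal/mol; this step, one of those counted, lies over that span. On a further step of the class, add 7.7 kcal/mol to its reaction energy at B3LYP-D3(BJ)/def2-SVP to estimate the one at B3LYP-D3(BJ)/def2-TZVP, with a margin of 1.1 kcal/mol, that span's farthest reach from its median; such a margin covers the move from one level to the other and says nothing of the error left at the second. This step by the rule: -62.3 kcal/mol plus 7.7 kcal/mol comes to -54.6 kcal/mol, against -53.4 kcal/mol at B3LYP-D3(BJ)/def2-TZVP, a gap of 1.2 kcal/mol, outside the margin.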